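In the nitrile oxide `CC(=O)[C:6]#[N+:5][O-:1]`, C6 carries an acetyl group and is joined by a triple bond to N5. N5 bears a formal positive charge and is bonded to O1, which bears a formal negative charge. C6 has no hydrogen: its two neighbours are N5 and the carbonyl carbon of the acetyl group. The partner is crotonaldehyde, `C/[CH:3]=[CH:7]/C=O`, whose carbon-carbon double bond runs between C3 and C7. C3 carries a methyl group and one hydrogen, and C7 carries a formyl group and one hydrogen. The methyl and formyl groups stand across this double bond from each other in the (E) arrangement. Labelled, the reaction is `CC(=O)[C:6]#[N+:5][O-:1].C/[CH:3]=[CH:7]/C=O>>CC(=O)[C:6]1=[N:5][O:1][C@H:3](C)[C@H:7]1C=O`. Two bonds form: the new bond C6-C7 joins the acetyl-bearing carbon to the formyl-bearing carbon, and the new bond O1-C3 joins the negatively charged oxygen to the methyl-bearing carbon. In the same step, C6-N5 drops to a double bond and C7-C3 drops to a single bond. The formal charges on N5 and O1 are gone in the product, `CC(=O)[C:6]1=[N:5][O:1][C@H:3](C)[C@H:7]1C=O`, a neutral dihydroisoxazole. Its ring has five members, which run C6, N5, O1, C3, C7 and back to C6, so the ring oxygen and ring nitrogen are direct neighbours. Each substituent stays on its original atom. The acetyl group remains on C6, next to N5. The formyl group remains on C7, the ring carbon between C6 and C3. The methyl group remains on C3, next to the ring oxygen O1. C3 and C7 each keep their hydrogen and are drawn as stereocentres in the product. A card of this reaction's class is counted over 30 reactions that we have computed ourselves, each with a path that joins its two ends; each is, as drawn, a 1,3-dipolar cycloaddition of a nitrile oxide to an alkene; all of them pair a nitrile oxide with an (E)-1,2-disubstituted alkene, come from parent structures in which the group on the nitrile oxide's carbon and the (E) group across the double bond from the methyl group are varied, and have 9 to 11 non-hydrogen atoms in all. Energies are electronic energies at ωB97M-V/def2-TZVP//B3LYP-D3(BJ)/def2-SVP in the gas phase; a barrier counts from the separated molecules. The card's barriers have a median of 11.7 kcal/mol; eight of ten lie between 8.8 kcal/mol and 14.7 kcal/mol. The card's test on itself: each member is left out in turn and given the median of the others; the mean absolute error is 2.4 kcal/mol, and 43% of the estimates lie within two kcal/mol. This reaction's own estimate, made without it, is 11.9 kcal/mol. Its calculated barrier is 10.3 kcal/mol. That lies inside the span of the card's middle eight tenths. At 1.6 kcal/mol too high, the estimate's miss is smaller than the card's mean error of 2.4 kcal/mol. At the saddle point, for C6-C7 eight of ten of the card's reactions have 2.12 Å to 2.23 Å, the card estimates 2.19 Å, and the calculation gives 2.22 Å; for O1-C3 eight of ten of the card's reactions have 2.19 Å to 2.61 Å, the card estimates 2.39 Å, and the calculation gives 2.22 Å. As judged by how far its bonds have changed, the saddle point is early.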